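The groups at the reacting atoms can be read directly from the drawing, `COC(=O)[N-:9][N+:4](C)=[CH2:2].N#CC[CH:5]=[CH2:3]>>COC(=O)[N:9]1[N:4](C)[CH2:2][CH2:3][C@@H:5]1CC#N`: a methoxycarbonyl group on N9, a methyl group on N4 and a cyanomethyl group on C5, while C2 and C3 are each an unsubstituted methylene end. The step drawn here, read from left to right, is a 1,3-dipolar cycloaddition of an azomethine imine to an alkene.

The azomethine imine `[CH2:2]=[N+:4](C)[N-:9]C(=O)OC` presents a chain of three atoms, N9, N4 and C2. N9 carries the formal negative charge and N4 the formal positive charge, and N4 is joined to C2 by a double bond. The alkene `[CH2:3]=[CH:5]CC#N` is a terminal one: C3 and C5 share the double bond, C3 bears two hydrogens, and C5 bears one hydrogen and the cyanomethyl group. The methylene carbon of that group stands between C5 and the cyano group, and the cyano group keeps all its bonds, as does the ester group on N9.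

Two bonds form. C2-C3 joins the methylene end of the azomethine imine to the methylene end of the alkene, and N9-C5 joins the negatively charged nitrogen to the substituted alkene carbon. C2-N4 drops to a single bond, and C3-C5 drops to a single bond. The transition state of this step has the endo shape.

The product `COC(=O)[N:9]1[C@@H:5](CC#N)[CH2:3][CH2:2][N:4]1C` contains a new five-membered ring of N9, N4, C2, C3 and C5, in which the two nitrogens are directly bonded and neither carries a formal charge. C2 and C3 are now ring methylene groups, and C5 is a ring carbon bearing one hydrogen and the cyanomethyl group, drawn with a defined configuration.

On geometries from B3LYP-D3(BJ)/def2-SVP throughout: electronic energies in the gas phase, with barriers from the complex of the two partners. A complex of the two molecules lies 9.5 kcal/mol below them at B3LYP-D3(BJ)/def2-SVP, and the saddle point 2.0 kcal/mol below them: counted from the separated molecules the barrier would be negative, so the barriers here count from the complex. One caution: in a basis of this size each partner borrows the other's basis functions once the two are close, which lowers the complex and the transition state by a few kcal/mol against the separated molecules (basis-set superposition). From B3LYP-D3(BJ)/def2-SVP to B3LYP-D3(BJ)/def2-TZVP this step's barrier goes from 7.5 kcal/mol to 9.8 kcal/mol: by +2.3 kcal/mol. The class's own record, 133 steps computed alike: a median move of +2.3 kcal/mol, eight of ten from +1.6 kcal/mol to +2.9 kcal/mol: this step lies inside that span. A next step of this class computed alike: its barrier at B3LYP-D3(BJ)/def2-SVP plus the class's median, give or take 0.7 kcal/mol, is what to expect at B3LYP-D3(BJ)/def2-TZVP: it held in eight of ten or more of these steps. For this step too the sum came within the allowance: 9.8 kcal/mol, 0.0 kcal/mol from its barrier at B3LYP-D3(BJ)/def2-TZVP; without the median added the miss is 2.3 kcal/mol; this step is itself among the 133 steps counted.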